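`C[C@@:6]12CC[C@@H:1]([N:5]=[N:7]1)[N:9]=[N:8]2>>C[C:6]1=[N:7][N:5]=[CH:1]CC1.[N:9]#[N:8]`

`C[C@:6]12C[C@H](Sc3ccccc3)[C@H:1]([N:5]=[N:7]1)[N:9]=[N:8]2>>C[C:6]1=[N:7][N:5]=[CH:1][C@@H](Sc2ccccc2)C1.[N:9]#[N:8]`

As drawn, from left to right, either reaction is a retro-Diels-Alder loss of dinitrogen from the bridged adduct of an azine and an alkene or allene.

Same in the hydrogen member and the phenylthio member: the bicyclic core and everything that happens to it. Two bridgehead carbons, C1 and C6, are linked by three bridges of two atoms each. One bridge is N5-N7, one is N8-N9, and the third is made of two carbons. C6 carries a methyl group and C1 carries a hydrogen. Each ring of the bicycle has six atoms.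

Two bonds break, C6-N8 and N9-C1, and no new bond forms between atoms that start out unbonded. That frees the N8-N9 bridge as dinitrogen, with N8-N9 drawn double in the reactant and triple in the product. In the bridge left behind, C6-N7 rises to a double bond, C1-N5 rises to a double bond, and N5-N7 drops to a single bond.

The one change is on the two-carbon bridge. In the hydrogen member, both bridge carbons are methylene groups. In the phenylthio member, the bridge carbon bonded to C1 has a phenylthio group, attached through sulfur, in place of one hydrogen. That carbon neither gains nor loses a bond itself, but it is right next to C1, which does.

Each reaction gives dinitrogen and a six-membered ring with two adjacent nitrogens. The methyl group stays on C6, and in the phenylthio member the group stays on the ring carbon next to C1.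

The zero of both barriers is the reactant at its lowest located minimum; which barrier is the lower is said only for gaps over 1.0 kcal/mol; one set of geometries, from B3LYP-D3(BJ)/def2-SVP, serves both kinds of energy, and the harmonic frequencies come from there too; the numbers compared are barriers at B3LYP-D3(BJ)/def2-SVP in the gas phase; for the free energies every molecule counts as an ideal gas at 1 atm and 298.15 K. The barriers in electronic energy are 9.8 kcal/mol for the hydrogen member and 8.4 kcal/mol for the phenylthio member: the phenylthio member has the lower barrier, by 1.4 kcal/mol. The hydrogen member comes to a barrier of 7.6 kcal/mol in free energy, the phenylthio member to one of 6.4 kcal/mol: the phenylthio member has the lower barrier, by 1.2 kcal/mol. The barriers move by -2.2 kcal/mol for the hydrogen member and by -2.0 kcal/mol for the phenylthio member between electronic energy and free energy; taken as the phenylthio member's barrier less the hydrogen member's, the gap is -1.4 kcal/mol in electronic energy and -1.2 kcal/mol in free energy, a move of 0.2 kcal/mol. Taking the counted pairs of the class together, 416 pairs of 385 reactions, by size, the median move is 2.2 kcal/mol for a barrier and 0.1 kcal/mol for a gap, and eight gaps of ten move by 0.3 kcal/mol or less; of the 71 pairs whose gap is called in electronic energy, the order in free energy is the same in 44, the reverse in none and too close to call in 27; this pair is one of those counted. Where a further pair of the class comes in, the gap in free energy is estimated as the gap in electronic energy, plus or minus 0.3 kcal/mol in eight cases of ten; a barrier by itself moves by 2.2 kcal/mol in the median, at least twice as far as a gap (0.1 kcal/mol); these numbers leave aside how near the harmonic treatment comes to the truth. For this pair the gap's move is 0.2 kcal/mol: within the 0.3 kcal/mol that covers eight cases of ten; the phenylthio member has the lower barrier in electronic energy and in free energy alike: the order holds.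

How often such an estimate holds was counted on some computed cases of the class; for further cases it may hold less often.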